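Question: for the addition of `CC(=O)C#[N+][O-]` to `C=COC(=O)OC`, how high is the barrier, and on what does the quoted figure depend?

Start with the drawn structures, `CC(=O)[C:4]#[N+:7][O-:3].COC(=O)O[CH:8]=[CH2:2]>>COC(=O)O[C@H:8]1[O:3][N:7]=[C:4](C(C)=O)[CH2:2]1`. In the nitrile oxide, C4 carries an acetyl group and is joined to N7, which bears the formal positive charge; O3 on N7 bears the negative one. In the other molecule, C8 carries the oxygen of a methyl carbonate group, and C2 is an unsubstituted methylene end. The new bond C4-C2 forms and the new bond O3-C8 forms. This closes a ring of five atoms, in which C8 holds both the ring oxygen and the carbonate oxygen.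

The forecaster reasoned that the acetyl group makes C4 the electrophilic end of the nitrile oxide. It reasoned that the oxygen on C8 pushes electron density onto C2, so that the pairing of the two ends should ease the climb compared with an unactivated pair. The forecaster judged the carbonate to be a weakened donor next to a plain alkoxy group, so the relief was expected to stay limited. For the reaction energy, the forecaster argued that trading pi bonds for two sigma bonds in a ring should release much energy, and that the conjugation of the acetyl group with the carbon-nitrogen double bond should persist in the product.

Now the convention: energies are given in electronic energy at ωB97M-V/def2-TZVP//B3LYP-D3(BJ)/def2-SVP in the gas phase, unless something else is named, and a barrier is counted from the separated molecules. For this saddle point the calculation gives a barrier of 10.8 kcal/mol in electronic energy above the separated molecules at ωB97M-V/def2-TZVP//B3LYP-D3(BJ)/def2-SVP in the gas phase. The blind forecast of 13.0 kcal/mol for the barrier in electronic energy above the separated molecules at ωB97M-V/def2-TZVP//B3LYP-D3(BJ)/def2-SVP in the gas phase lies 2.2 kcal/mol over the calculated value. The product side stands at a -59.2 kcal/mol reaction energy in electronic energy between the separate, relaxed molecules of the two sides at ωB97M-V/def2-TZVP//B3LYP-D3(BJ)/def2-SVP in the gas phase. As to the energy released, the blind forecast of -45.0 kcal/mol for the reaction energy in electronic energy between the separate, relaxed molecules of the two sides at ωB97M-V/def2-TZVP//B3LYP-D3(BJ)/def2-SVP in the gas phase lies 14.2 kcal/mol over the calculated value.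

The same geometries can be evaluated by other methods: with the saddle point and the minima on both sides kept as optimised at B3LYP-D3(BJ)/def2-SVP, the barrier in electronic energy above the separated molecules in the gas phase comes to 5.9 kcal/mol at B3LYP-D3(BJ)/def2-SVP, 10.5 kcal/mol at M06-2X/6-311+G(d,p), 12.6 kcal/mol at M06-2X/def2-TZVP, 13.0 kcal/mol at ωB97X-D/def2-TZVP and 10.8 kcal/mol at ωB97M-V/def2-TZVP. Set against the method of the geometry itself, going from B3LYP-D3(BJ)/def2-SVP to M06-2X/6-311+G(d,p)//B3LYP-D3(BJ)/def2-SVP, in electronic energy in the gas phase, raises the barrier, counted from the separated molecules, by 4.6 kcal/mol. With the other basis, going from B3LYP-D3(BJ)/def2-SVP to M06-2X/def2-TZVP//B3LYP-D3(BJ)/def2-SVP, in electronic energy in the gas phase, raises the barrier, counted from the separated molecules, by 6.7 kcal/mol. In the same way, going from B3LYP-D3(BJ)/def2-SVP to ωB97X-D/def2-TZVP//B3LYP-D3(BJ)/def2-SVP, in electronic energy in the gas phase, raises the barrier, counted from the separated molecules, by 7.2 kcal/mol.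

The surrounding medium comes next. For acetonitrile, going from the gas phase to a conductor-like polarizable continuum model of acetonitrile at B3LYP-D3(BJ)/def2-SVP, in electronic energy, raises the barrier, counted from the separated molecules, by 1.6 kcal/mol, and going from the gas phase to the SMD (solvation model based on density) continuum model of acetonitrile at B3LYP-D3(BJ)/def2-SVP, in electronic energy, raises the barrier, counted from the separated molecules, by 1.1 kcal/mol. For toluene, going from the gas phase to a conductor-like polarizable continuum model of toluene at B3LYP-D3(BJ)/def2-SVP, in electronic energy, moves the barrier, counted from the separated molecules, by 0.9 kcal/mol, which counts as about the same, and going from the gas phase to the SMD (solvation model based on density) continuum model of toluene at B3LYP-D3(BJ)/def2-SVP, in electronic energy, moves the barrier, counted from the separated molecules, by 1.0 kcal/mol, which counts as about the same.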